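`C[C@@H:5]1[CH:1]=[C:2](c2ccc(F)cc2)[CH2:8][C:9]1=[O:7]>>C/[CH:5]=[CH:1]/[C:2](c1ccc(F)cc1)=[CH2:8].[C-:9]#[O+:7]`

`C[C@H:5]1[CH:1]=[C:2](C=O)[CH2:8][C:9]1=[O:7]>>C/[CH:5]=[CH:1]/[C:2](C=O)=[CH2:8].[C-:9]#[O+:7]`

The two reactions shown share their class: either one, taken from left to right as drawn, is a cheletropic loss of carbon monoxide from a cyclic ketone to a diene.

In both the 4-fluorophenyl member and the formyl member, the left-hand side is a single molecule: a five-membered ring of C5, C1, C2, C8 and C9, in which C9 is the ketone carbon, double-bonded to O7, and C1-C2 is the double bond of the ring. The right-hand side of each holds two molecules: an open chain running from C5 through C1 and C2 to C8, and carbon monoxide, made up of C9 and O7. Gone from the right-hand side are C5-C9 and C8-C9, the two bonds that hold C9 in the ring. C1-C2 drops to a single bond. C5-C1 rises to a double bond, and so does C2-C8. C9-O7 is drawn as a triple bond, with a formal negative charge on C9 and a formal positive charge on O7. The changed group stands on C2: a 4-fluorophenyl ring in the 4-fluorophenyl member, a formyl group in the formyl member. On each side the group is bonded directly to C2, an atom whose bonds to C1 and C8 change. C2 is joined to C8, whose bond to C9 breaks.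

Two reaction energies within 1.0 kcal/mol of each other are too close to call; otherwise the more negative one is named as the lower; either member's reaction energy is a difference between the separate, relaxed molecules of the two sides: right-hand side less left-hand side; what is compared throughout is the electronic reaction energy at B3LYP-D3(BJ)/def2-SVP; structures are not part of the comparison: reactants and products are the gas-phase ones in both media.

In the gas phase, 30.2 kcal/mol is computed as the reaction energy of the 4-fluorophenyl member, 28.5 kcal/mol as that of the formyl member; the two differ by 1.7 kcal/mol, with the formyl member the lower.

The 4-fluorophenyl member has a reaction energy of 32.9 kcal/mol in a conductor-like polarizable continuum model of acetonitrile, the formyl member one of 31.5 kcal/mol; the two differ by 1.4 kcal/mol, with the formyl member the lower.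

The difference, the formyl member's reaction energy less the 4-fluorophenyl member's, is itself a reaction energy: that of a formal exchange, the formyl member's reaction run forwards and the 4-fluorophenyl member's run backwards.

The shifts from the gas phase to the conductor-like model of acetonitrile are +2.7 kcal/mol (the 4-fluorophenyl member) and +3.0 kcal/mol (the formyl member); that takes the difference from -1.7 kcal/mol to -1.4 kcal/mol: a change of 0.3 kcal/mol.

Within the class (320 counted pairs from 264 reactions), signs aside, the median is 2.3 kcal/mol for a reaction energy's shift and 0.4 kcal/mol for a difference's change, and 0.9 kcal/mol bounds the change in eight pairs out of ten; 192 pairs can be ranked in the gas phase, and in the conductor-like model of acetonitrile the ranking is unchanged in 175, reversed in none and lost, as too close, in 17; this pair was itself counted.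

If a further pair from the class is to be judged, the difference in the gas phase is kept as the estimate in the conductor-like model of acetonitrile, with 0.9 kcal/mol either way covering eight cases out of ten; of the 192 ranked pairs the ranking survives in 175; the 0.4 kcal/mol of a difference compares with 2.3 kcal/mol for a reaction energy on its own: at least double; whether the continuum model is right in itself, these counts do not say.

This pair's own difference changes by 0.3 kcal/mol between the two settings, within the rule's 0.9 kcal/mol; in the gas phase as in the conductor-like model of acetonitrile, the lower reaction energy belongs to the formyl member.

How often such an estimate holds was counted on some computed cases of the class; for further cases it may hold less often.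

The gas-phase reaction energies are better taken from ωB97M-V/def2-TZVP, which on the same geometries gives +24.8 kcal/mol for the 4-fluorophenyl member and +24.5 kcal/mol for the formyl member. By those values the two reaction energies are too close to rank. In acetonitrile, by the same solvent shifts as above, they become +27.5 kcal/mol for the 4-fluorophenyl member and +27.5 kcal/mol for the formyl member, so there the two reaction energies are too close to rank.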